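`C[C:9](C)=[CH2:2].O=C[CH2:4][CH3:6]`

Two methyl groups sit on C9, an aldehyde group sits on C4, and the reaction as drawn is `C[C:9](C)=[CH2:2].O=C[CH2:4][CH3:6]>>O=C[CH:4]=[CH2:6].C[CH:9](C)[CH3:2]`. Two carbon-hydrogen bonds form, two carbon-hydrogen bonds break, a carbon-carbon single bond becomes a double bond and a carbon-carbon double bond becomes a single bond: this step and the other members of its class, steps that start from two molecules, taken from a public data set and computed anew, share this pattern of bonds. The sorting looks at the changing bonds and at which of them share an atom, at nothing beyond in the molecules; the members hold up to 10 non-hydrogen atoms.

Read plainly, this step moves two hydrogens from one molecule to the other. One molecule is isobutene, whose double bond joins C9 to C2. C9 carries its two methyl groups and no hydrogen, while C2 is a methylene end with two hydrogens. The other molecule is propanal, a three-carbon chain with the aldehyde carbon at one end. C4 is the methylene carbon joined to that aldehyde carbon, and C6 is the methyl carbon at the far end of the chain. H4 is one of the two hydrogens on C4, and H6 is one of the three on C6. H4 passes from C4 to C9: H4-C4 breaks and C9-H4 forms. H6 passes from C6 to C2: H6-C6 breaks and C2-H6 forms. C4-C6 rises to a double bond, and C9-C2 drops to a single bond. At the saddle point the six atoms C9, H4, C4, C6, H6 and C2 form a ring. The products are acrolein, in which the aldehyde group now stands on the new double bond, and isobutane, in which C9 bears a hydrogen and C2 has become a third methyl group.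

The two barriers are taken from the separated molecules; one level serves throughout, B3LYP-D3(BJ)/def2-SVP, for geometries and harmonic frequencies too; free energies are for ideal gases at 1 atm each, 298.15 K; in this class two molecules meet at the saddle point. From electronic to Gibbs free energy a barrier adds three changes: zero-point energy, thermal enthalpy, and entropy times minus the temperature. For this step the calculation gives 39.0 kcal/mol in electronic energy and 48.9 kcal/mol in free energy: its correction is +9.9 kcal/mol. At the saddle point the two partners travel and tumble as one body; the free motion that is lost shows in the entropy term, +13.1 kcal/mol by itself. The class is counted over 74 steps: their median correction is +8.1 kcal/mol, and four in five of them fall between +7.2 kcal/mol and +9.0 kcal/mol; the step told here lies over that range. To estimate a further step of this class, add 8.1 kcal/mol to its electronic barrier and expect to be within 0.9 kcal/mol, as for at least four in five counted steps. On this step the rule predicts 47.1 kcal/mol, the calculation finds 48.9 kcal/mol, 1.8 kcal/mol away, outside the margin. B3LYP-D3(BJ)/def2-SVP puts this step's electronic barrier too low: on the same geometries ωB97M-V/def2-TZVP gives 49.1 kcal/mol.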